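What is the barrier of the step `Fc1ccc(/[C:4]([CH3:8])=[CH:1]/[CH:5]=[O:7])cc1>>Fc1ccc([C:4](=[CH2:8])/[CH:1]=[CH:5]\[OH:7])cc1`, in which H8-O7 has to form and H8-C8 has to break? The step drawn here, read from left to right, is a [1,5] sigmatropic shift of hydrogen from a methyl group, cis to the carbonyl group, to the oxygen of an enone or enal, giving a dienol. The reactant is an enal. Its aldehyde carbon C5 bears one hydrogen and the double-bonded oxygen O7, and it is joined to C1, which bears one hydrogen and is double-bonded to C4. C4 carries two groups: a phenyl ring with fluorine para to C4, and the methyl carbon C8, which holds H8 and two further hydrogens. The drawn double bond C4-C1 places C8 and C5 cis to each other. H8 passes from C8 to O7, the two ends of the chain C8, C4, C1, C5, O7. Along that chain, C8-C4 rises to a double bond, C4-C1 drops to a single bond, C1-C5 rises to a double bond and C5-O7 drops to a single bond. The product is a dienol: O7 now bears the former H8 as a hydroxyl group, C8 is a methylene end, and the double bond C1-C5 places O7 and C4 cis to each other. Electronic energies in the gas phase, barriers from the reactant at its lowest located minimum; both levels on geometries from B3LYP-D3(BJ)/def2-SVP. Between M06-2X/def2-TZVP and ωB97M-V/def2-TZVP this step's barrier moves by +0.4 kcal/mol: from 27.4 kcal/mol to 27.8 kcal/mol. Computed alike, 225 steps of its class show a median move of +0.5 kcal/mol; between +0.2 kcal/mol and +0.8 kcal/mol fall eight of ten moves: this step lies inside that span. On a next step computed alike the M06-2X/def2-TZVP barrier and the class's median together estimate the barrier that ωB97M-V/def2-TZVP would give, allowance 0.3 kcal/mol: eight of ten or more of the counted steps lay inside. Left as they are, this step's two barriers are 0.4 kcal/mol apart; the sum with the median, 27.9 kcal/mol, is 0.1 kcal/mol off, within the allowance. The 225 steps counted include this step.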